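Which bonds have to be made and broken in `Brc1ccc([C:9]2=[CH:4][C@@H:6]3O[C@H:3]2[CH:2]=[CH:1]3)cc1>>Brc1ccc([C:9]#[CH:4])cc1.o1[cH:6][cH:1][cH:2][cH:3]1`, and are C6-C4 and C3-C9 the pair to look at?

The step drawn here, read from left to right, is a retro-Diels-Alder loss of an alkyne from a 7-oxanorbornadiene to a furan.

Yes, C6-C4 and C3-C9 are the two bonds that break. What is new on the product side lies between atoms already bonded to each other in the reactant. The reactant `Brc1ccc([C:9]2=[CH:4][C@H:6]3[CH:1]=[CH:2][C@@H:3]2O3)cc1` is a bicycle: C9, C4, C6, C1, C2 and C3 make a six-membered ring, and an oxygen bridges C6 and C3. That ring has two drawn double bonds, C9-C4 and C1-C2. With C6-C4 and C3-C9 gone, the oxygen, C6, C1, C2 and C3 make up a five-membered ring, the furan `[cH:2]1[cH:1][cH:6]o[cH:3]1`. In it, C6-C1 rises to a double bond, C2-C3 rises to a double bond, and C1-C2 drops to a single bond. C9 and C4 leave as the alkyne `[CH:4]#[C:9]c1ccc(Br)cc1`, where C9-C4 is drawn triple. As for the reacting atoms, C6 and C3 each carry one hydrogen besides the oxygen, and C4 carries one hydrogen. C9 carries a benzene ring with a bromine para to the point of attachment.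

The energies are electronic, in the gas phase; each reaction energy is taken between the separate, relaxed molecules of the two sides; the two levels differ in how the energy is computed, not in the structures: the geometries are those of B3LYP-D3(BJ)/def2-SVP. For this step the calculation gives a reaction energy of 12.2 kcal/mol at B3LYP-D3(BJ)/def2-SVP and of 7.6 kcal/mol at B3LYP-D3(BJ)/def2-TZVP, a shift of -4.6 kcal/mol. Within the class, over 242 counted steps, the same change of level shifts the reaction energy by -4.5 kcal/mol in the median, by -6.1 kcal/mol to -3.8 kcal/mol in eight of ten; this step, one of those counted, lies inside that span. For a further step in this class, the class's rule gives that step's reaction energy at B3LYP-D3(BJ)/def2-TZVP as the one at B3LYP-D3(BJ)/def2-SVP less 4.5 kcal/mol, usually to within 1.6 kcal/mol, that span's farthest reach from its median; such a margin covers the move from one level to the other and says nothing of the error left at the second. Worked on this step, 12.2 kcal/mol less 4.5 kcal/mol makes 7.7 kcal/mol, against 7.6 kcal/mol at B3LYP-D3(BJ)/def2-TZVP, 0.1 kcal/mol away, inside the margin.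

How often such an estimate holds was counted on some computed cases of the class; for further cases it may hold less often.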